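`O1[CH-:1][NH+:9]=[N:3][C@@H:5]1[OH:8]>>O1[CH:1]([OH:8])[NH:9][N:3]=[CH:5]1`

As drawn, the reactant is a five-membered ring of one oxygen, two carbons and two nitrogens. One ring carbon is written as a carbanion next to a protonated, positively charged nitrogen that is double-bonded to the second nitrogen; the other ring carbon carries a hydroxyl group. In the step the hydroxyl group changes carbon: C1-O8 forms and C5-O8 breaks.

Bond by bond, the Wiberg order (IAO basis, at B3LYP-D3(BJ)/def2-SVP) at the reactant end of the path, then at the transition state, then at the product end: C1-O8 0.01, 0.25, 0.99; C5-O8 0.98, 0.32, 0.01; C1-N9 1.46, 1.41, 1.00; C5-N3 1.11, 1.57, 1.81. In addition, as drawn, N3-N9 goes from a double to a single bond.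

O8 is the hydroxyl oxygen, held at the reactant end by C5, the ring carbon between the ring oxygen and N3. For its two bonds, among the bonds that form or break the one furthest along at the transition state is C5-O8, which breaks, at 67% of its change in bond order; the one least far along is C1-O8, which forms, at 24%.

The transition state has a single imaginary frequency of 484i cm-1; of the stretching of the two forming and breaking bonds in that mode C5-O8 makes up the largest share, 59%.

Again reactant end, transition state, product end of the path: the labelled atoms' IAO charges, at B3LYP-D3(BJ)/def2-SVP, in e: C1 0.10, 0.23, 0.35; O8 -0.52, -0.77, -0.53; C5 0.35, 0.24, 0.15; N3 -0.44, -0.28, -0.23; N9 -0.06, -0.11, -0.29.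

O8 keeps its hydrogen on both sides of the drawing and has one carbon neighbour on each side. In the computed charges, of the three places it is at the transition state that O8 is most negative: by 0.25 e against the reactant end of the path, by 0.24 e against the product end.

N3 is the ring nitrogen without hydrogen, placed between C5 and the protonated N9, and C1 is the carbon drawn as the carbanion, placed between N9 and the ring oxygen. On these atoms the calculation finds that the two largest shifts toward positive charge among the labelled atoms on the way to the transition state are N3's and C1's: 0.16 e and 0.13 e.

The Wiberg orders of an atom's own changing bonds, summed at the reactant end of the path, then at the transition state, then at the product end: O8 (C1-O8 and C5-O8): 0.99, 0.57, 1.00, with its lowest value at the transition state; C1 (C1-O8 and C1-N9): 1.47, 1.66, 1.99, with a value at the transition state that is neither its lowest nor its highest by as much as 0.10.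

Where a labelled atom with two or more changing bonds is more negative at the transition state than at either end of the path, the sum of these bonds' orders is lowest at the transition state, by 0.10 or more against both ends, in 95 of every 100 such atoms in the steps computed for this set as this one was, neither lowest nor highest by that much in 5, and highest in 0; O8 belongs to the 95 with the lowest sum at the transition state.

For the passage of the hydroxyl group from C5 to C1 the computed path has a barrier of 39.5 kcal/mol in electronic energy above the minimum at the reactant end of the path at ωB97M-V/def2-TZVP//B3LYP-D3(BJ)/def2-SVP in the gas phase.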